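Six atoms make up the ring in which the bonds change, and the labels in the drawn reaction pick them out: `FC(F)(F)[C:4]([CH:7]=[CH2:2])=[CH2:8].C[C:6](C)=[CH:3][N+](=O)[O-]>>C[C:6]1(C)[CH2:8][C:4](C(F)(F)F)=[CH:7][CH2:2][C@H:3]1[N+](=O)[O-]`. C2, C7, C4 and C8 belong to `C=CC(=C)C(F)(F)F`, while C3 and C6 belong to `CC(C)=C[N+](=O)[O-]`. The step drawn here, read from left to right, is a Diels-Alder reaction.

Reading the drawing: C4 carries the trifluoromethyl group, C3 the nitro group, and C6 two methyl groups. C8 is the methylene end next to C4, and C2 is the methylene end next to C7. Two bonds form, C2-C3 and C8-C6. C7-C4 rises to a double bond, C2-C7 and C4-C8 each drop to a single bond, and C3-C6 drops to a single bond as well. The product is a six-membered ring with one ring double bond, between C4 and C7, and C6 with its two methyl groups stands next to C3 with the nitro group. The transition state in the calculation is endo, with nitro as the reference group.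

How high is this saddle point above the two molecules? And what becomes of that number as zero-point energy, enthalpy, free energy, low modes and the standard state come in? One saddle point, several correct barriers, so I want them on one ladder.

For these notes, what follows is electronic energy at ωB97M-V/def2-TZVP on geometries from B3LYP-D3(BJ)/def2-SVP in the gas phase, with each barrier counted from the separated molecules, wherever nothing else is named. The bottom rung is the bare number: the saddle point has a barrier that comes to 20.6 kcal/mol in electronic energy above the separated molecules at ωB97M-V/def2-TZVP//B3LYP-D3(BJ)/def2-SVP in the gas phase.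

Zero-point energy is the next rung, and there the step has a barrier that comes to 22.4 kcal/mol in electronic energy with zero-point energy above the separated molecules at ωB97M-V/def2-TZVP//B3LYP-D3(BJ)/def2-SVP in the gas phase. Enthalpy comes after that, and the calculation finds a barrier that comes to 21.6 kcal/mol in enthalpy above the separated molecules at ωB97M-V/def2-TZVP//B3LYP-D3(BJ)/def2-SVP in the gas phase. Free energy in its harmonic form brings a barrier that comes to 36.1 kcal/mol in free energy (harmonic, 1 atm) above the separated molecules at ωB97M-V/def2-TZVP//B3LYP-D3(BJ)/def2-SVP in the gas phase.

Grimme's treatment of low modes gives each vibration an entropy between that of a harmonic oscillator and that of a free rotor, closer to the rotor the softer the vibration, while zero-point energy and enthalpy stay harmonic. With that treatment the step has a barrier that comes to 36.9 kcal/mol in free energy (low modes after Grimme, 1 atm) above the separated molecules at ωB97M-V/def2-TZVP//B3LYP-D3(BJ)/def2-SVP in the gas phase.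

Last rung, the standard state. Switching it, the harmonic treatment shows a barrier that comes to 34.2 kcal/mol in free energy (harmonic, 1 M) above the separated molecules at ωB97M-V/def2-TZVP//B3LYP-D3(BJ)/def2-SVP in the gas phase. The same switch under Grimme's treatment shows a barrier that comes to 35.0 kcal/mol in free energy (low modes after Grimme, 1 M) above the separated molecules at ωB97M-V/def2-TZVP//B3LYP-D3(BJ)/def2-SVP in the gas phase.

Where does the step lead? The path has a reaction energy that comes to -46.5 kcal/mol in electronic energy between the minima at the two ends of the path at ωB97M-V/def2-TZVP//B3LYP-D3(BJ)/def2-SVP in the gas phase. The path also has a reaction energy that comes to -42.8 kcal/mol in electronic energy between the minima at the two ends of the path at B3LYP-D3(BJ)/def2-SVP in the gas phase.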